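`c1cc([C@H:3]2[N:2]=[CH:9][CH2:8]2)ccn1`

Notes to self on a small ring with one substituent. The pyridyl group sits on C3, attached through the ring carbon opposite the pyridine nitrogen. C3 also carries one hydrogen, is bonded to N2 and C8, and is a stereocentre as drawn. Next to it, N2 is an imine nitrogen, double-bonded to C9, and C9 carries one hydrogen. C8 is a methylene carbon linking C9 back to C3.

The whole reactant is `C1=N[C@H](c2ccncc2)C1`, or with labels `c1cc([C@H:3]2[N:2]=[CH:9][CH2:8]2)ccn1`. It is a four-membered ring of one nitrogen and three carbons, with one double bond in the ring and the pyridyl group as its one substituent.

Now the reaction, `c1cc([C@H:3]2[N:2]=[CH:9][CH2:8]2)ccn1>>c1cc(/[CH:3]=[N:2]\[CH:9]=[CH2:8])ccn1`. C8-C3 breaks, and the ring opens at that point. It is the one bond that breaks, and no new sigma bond forms between atoms that were apart. C8-C9 rises to a double bond. N2-C3 rises to a double bond. C9-N2 drops to a single bond. The atoms stay the same, and reactant and product are isomers.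

The product, `[CH2:8]=[CH:9]/[N:2]=[CH:3]\c1ccncc1`, is an open chain running C3, N2, C9, C8 in that order: an imine with a vinyl group on its nitrogen. The pyridyl group stays on C3, which is now the imine carbon with its one hydrogen, and the stereocentre is gone. C9 keeps its hydrogen and becomes the vinyl carbon attached to nitrogen. C8 becomes the terminal methylene of the vinyl group. The product is drawn with the pyridyl and vinyl groups on the same side of the imine double bond. The pyridine ring is drawn identically at both ends of the reaction.

This reaction's class has a card, which rests on 44 reactions of our own computing; each is, as drawn, a four-electron ring opening of a 1-azetine, and has a path that joins its two ends; all of them are computed here along the path that forms the new carbon-nitrogen double bond in the (Z) form, and start from a 1-azetine with a group at position 4, the saturated carbon on nitrogen. The level is ωB97M-V/def2-TZVP//B3LYP-D3(BJ)/def2-SVP in the gas phase, the energies are electronic, and a barrier counts from the minimum at the reactant end of the path. The card's median barrier is 39.2 kcal/mol, and eight of ten of its barriers lie between 35.7 kcal/mol and 42.9 kcal/mol. How far such an estimate carries, the members show: left out in turn and given the median of the others, they are missed by 1.9 kcal/mol on the mean; for 68% of them the estimate lies within two kcal/mol. Made without this reaction, the estimate is 39.2 kcal/mol. The calculation gives a barrier of 38.8 kcal/mol. This barrier lies inside the span in which eight of ten of the card's barriers lie. At 0.4 kcal/mol too high, the estimate's miss is smaller than the card's mean error of 1.9 kcal/mol. At the saddle point, C8-C3: between 2.13 Å and 2.17 Å in eight of ten of the card's reactions, 2.16 Å by the card's estimate, 2.16 Å in the calculation. As judged by how far its bonds have changed, the saddle point is central.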